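Start with the two molecules as drawn, `C[CH:9]=[N+:2]=[N-:7]` and `CCOC(=O)[CH:1]=[C:8](C)C`. On the diazo side, C9 carries a methyl group and a hydrogen and is joined to N2, and N7 ends the chain. On the ester side, the double bond runs between C1 and C8. C1 bears the ester group and a hydrogen, and C8 bears two methyl groups.

Which atoms can meet? C9 and N7 are the two ends of the chain, C1 and C8 are the two ends of the double bond, and you can pair them in two ways. Paths 1 and 2 join C9 to C1 and N7 to C8, as drawn in `C[CH:9]=[N+:2]=[N-:7].CCOC(=O)[CH:1]=[C:8](C)C>>CCOC(=O)[C@H:1]1[C@H:9](C)[N:2]=[N:7][C:8]1(C)C`. Paths 3 and 4 join C9 to C8 and N7 to C1, as drawn in `C[CH:9]=[N+:2]=[N-:7].CCOC(=O)[CH:1]=[C:8](C)C>>CCOC(=O)[C@H:1]1[N:7]=[N:2][C@H:9](C)[C:8]1(C)C`. Either way two bonds form, C1-C8 and C9-N2 each drop to a single bond, and the product is a ring of five atoms.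

So what separates the two members of a pairing? Only configuration. Paths 1 and 2 lead to `CCOC(=O)[C@H:1]1[C@H:9](C)[N:2]=[N:7][C:8]1(C)C` and `CCOC(=O)[C@@H:1]1[C@H:9](C)[N:2]=[N:7][C:8]1(C)C`, the same ring with opposite configuration at C1. Paths 4 and 3 lead to `CCOC(=O)[C@H:1]1[N:7]=[N:2][C@@H:9](C)[C:8]1(C)C` and `CCOC(=O)[C@H:1]1[N:7]=[N:2][C@H:9](C)[C:8]1(C)C`, which differ at C9.

What would you forecast from the structures alone? The forecaster reasoned that C9 would be the nucleophilic end of the dipole. It argued that the ester would polarise the double bond and leave C8 as the electrophilic end. The forecaster judged that joining C9 to C8 would match donor end with acceptor end, and it expected that paths 3 and 4 would lie below paths 1 and 2. The forecaster thought that a cis placing of the methyl on C9 and the ester on C1 would add to the barrier, and it pictured paths 4 and 2 as the cis members. It judged that path 2 would be the worst of the set, with cis groups on directly bonded carbons. The forecaster expected that the barriers would rise from path 3 through path 4 and path 1 to path 2.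

What follows is electronic energy at ωB97M-V/def2-TZVP on geometries from B3LYP-D3(BJ)/def2-SVP in the gas phase, with each barrier counted from the separated molecules, wherever nothing else is named. The blind forecast that the barriers would rise in the order path 3, path 4, path 1 and path 2 stays open: the calculation does not settle it: in rising order of the barrier in electronic energy above the separated molecules at ωB97M-V/def2-TZVP//B3LYP-D3(BJ)/def2-SVP in the gas phase: path 2, 12.1 kcal/mol, and path 1, 12.3 kcal/mol, and path 4, 12.9 kcal/mol, and path 3, 13.1 kcal/mol, about the same.

Now look at the closest pair. Path 2 and path 1 lie too close to name a winner: the barrier in electronic energy above the separated molecules at ωB97M-V/def2-TZVP//B3LYP-D3(BJ)/def2-SVP in the gas phase of path 2 and that of path 1 lie 0.2 kcal/mol apart, which counts as about the same. The four paths show a range of 1.0 kcal/mol between the lowest and the highest value of the barrier in electronic energy above the separated molecules at ωB97M-V/def2-TZVP//B3LYP-D3(BJ)/def2-SVP in the gas phase in the series.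

What do the transition states look like? The bond orders are of Wiberg's kind, in the IAO basis, at B3LYP-D3(BJ)/def2-SVP. The transition state is early in all four paths.

How far has each forming bond come? Take the pairing of C9 with C1: C9-C1 has made 32% of its change in bond order at the transition state of path 1, and N7-C8 has made 35% of its change in bond order. The other member of that pairing comes next: C9-C1 has made 32% of its change in bond order at the transition state of path 2, and N7-C8 has made 36% of its change in bond order.

Switch now to the pairing of C9 with C8. At the transition state of path 4, N7-C1 is less advanced than C9-C8. You can put figures on that: C9-C8 has made 40% of its change in bond order at the transition state of path 4, and N7-C1 has made 24% of its change in bond order. At the transition state of path 3, C9-C8 is further along than N7-C1. Its figures read this way: C9-C8 has made 41% of its change in bond order at the transition state of path 3, and N7-C1 has made 24% of its change in bond order.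

Can you put all four side by side on one scale? Synchronicity gives you that scale: in rising order of the synchronicity at the transition state: path 3, 0.75, and path 4, 0.75, about the same; path 2, 0.94, and path 1, 0.95, about the same.

And the products? In rising order of the reaction energy in electronic energy between the separate, relaxed molecules of the two sides at ωB97M-V/def2-TZVP//B3LYP-D3(BJ)/def2-SVP in the gas phase: path 1, -42.1 kcal/mol; path 2, -38.7 kcal/mol; path 3, -35.8 kcal/mol, and path 4, -35.5 kcal/mol, about the same.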